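On seeing `C=C/C=[C:1](\[NH2+:6]c1ccc(C#N)cc1)[O-:2].[OH2:7]>>C=C/C=[C:1](\[NH:6]c1ccc(C#N)cc1)[OH:2].[OH2:7]`, the forecaster thought that the cyano group on the ring would drain electron density from N6 and make H6 very acidic. As drawn, from left to right, this step is a proton transfer step of an addition of a nitrogen nucleophile to a heterocumulene (the proton moves in the zwitterion over one relay molecule). Partner A is `C=C/C=[C:1](/[O-:2])[NH2+:6]c1ccc(C#N)cc1`, which bears C1, O2, N6 and H6, and partner B is `[OH2:7]`, which bears H7 and O7. In the drawing H6 passes from N6 to O7, and H7 passes from O7 to O2. H6-O7 and O2-H7 form; H6-N6 and O7-H7 break.

The forecaster judged that the chain conjugated to O2 would spread its negative charge somewhat, and that O2 would remain a strong proton acceptor. It argued that a water shuttle would spare the step the cost of a direct transfer from N6 to O2. The forecaster reasoned that a very acidic donor and a strong acceptor joined by this relay would make the step run downhill. It reasoned that association of the water with the charged ends should lower the energy before any bond changes, and that this should keep down the barrier counted from the separated molecules. The forecaster expected an early transition state because the step should be exothermic and the donor so acidic. The forecaster pictured the H6-N6 bond as stretched yet intact, and it expected O2-H7 to be a long incipient contact with H7 still largely on O7.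

Three things have to be known to test any of this: the height of the barrier, the place of each proton at the saddle point, and the look of that saddle point. Start with the energy. How much does the whole step release, and what does the climb to the saddle point cost? What zero is each figure counted from? The level is M06-2X/def2-TZVP//B3LYP-D3(BJ)/ma-def2-SVP (with p functions on hydrogen) in a conductor-like polarizable continuum model of water and the energies are given in electronic energy, unless something else is named; a barrier is counted from the separated molecules; the geometries were optimised in that medium too. Overall balance comes first: the calculation sets down a reaction energy of -17.1 kcal/mol in electronic energy between the separate, relaxed molecules of the two sides at M06-2X/def2-TZVP//B3LYP-D3(BJ)/ma-def2-SVP (with p functions on hydrogen) in a conductor-like polarizable continuum model of water. Then the height. From the bound pair, the climb comes to a 6.0 kcal/mol barrier in electronic energy above the complex of the two partners at M06-2X/def2-TZVP//B3LYP-D3(BJ)/ma-def2-SVP (with p functions on hydrogen) in a conductor-like polarizable continuum model of water. A cross-check stands beside it: a 2.2 kcal/mol barrier in electronic energy above the separated molecules at ωB97X-D/def2-TZVP//B3LYP-D3(BJ)/ma-def2-SVP (with p functions on hydrogen) in a conductor-like polarizable continuum model of water. The reference height is a -0.4 kcal/mol barrier in electronic energy above the separated molecules at M06-2X/def2-TZVP//B3LYP-D3(BJ)/ma-def2-SVP (with p functions on hydrogen) in a conductor-like polarizable continuum model of water. The blind forecast of 3.0 kcal/mol for the barrier in electronic energy above the separated molecules at M06-2X/def2-TZVP//B3LYP-D3(BJ)/ma-def2-SVP (with p functions on hydrogen) in a conductor-like polarizable continuum model of water was 3.4 kcal/mol too high. Counted from the separated molecules this barrier is negative: the two first bind to a complex 6.4 kcal/mol below them, and the saddle point still lies below where they started.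

Now the geometry. Where is H6 at the saddle point, and how much has it moved from N6? The path begins with H6-N6 at 1.05 Å at the reactant end of the path, and the transition state has H6-N6 at 1.31 Å at the transition state. The forecast of 1.12 Å for H6-N6 was 0.19 Å too short. What waits for H6 on the far side? The optimised structure has H6-O7 at 1.21 Å, with H6-O7 at 0.97 Å at the product end of the path as its final value. The other proton needs the same questions. Its new partner O2 stands with O2-H7 at 1.37 Å at the transition state, and the product end has O2-H7 at 0.99 Å at the product end of the path. The blind forecast of 1.50 Å for O2-H7 at the transition state was 0.13 Å too long. What of the bond that H7 must give up? Here the path has O7-H7 at 0.99 Å at the reactant end of the path and O7-H7 at 1.10 Å at the transition state. H6-O7 at the transition state, 1.21 Å, is shorter than O2-H7, 1.37 Å.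

Lengths leave open how much of each bond survives at the saddle point, and that needs a second measure. Charges are IAO charges and bond orders are Wiberg bond orders in the IAO basis, at B3LYP-D3(BJ)/ma-def2-SVP (with p functions on hydrogen). Around H6 the saddle point carries H6-O7 with a bond order of 0.44 at the transition state and H6-N6 with a bond order of 0.43. Around H7 the same measure gives O2-H7 with a bond order of 0.31 and O7-H7 with a bond order of 0.55. The carbon-oxygen bond at O2 is worth reading as well: C1-O2 with a bond order of 1.29.

Has charge crossed between the partners by this point? The frontier orbitals frame the question with a gap of 6.5 eV from the HOMO of partner A to the LUMO of partner B at B3LYP-D3(BJ)/ma-def2-SVP (with p functions on hydrogen) and a gap of 6.7 eV from the HOMO of partner B to the LUMO of partner A at B3LYP-D3(BJ)/ma-def2-SVP (with p functions on hydrogen). Partner A has taken up 0.10 e of charge at the transition state, and partner B has given up 0.10 e of charge at the transition state. On the oxygen of the relay, the reactant end has O7 with a charge of -0.73 e at the reactant end of the path and the saddle point has O7 with a charge of -0.64 e at the transition state.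

Is there anything on the path besides this one saddle point? The path has a single stage. How far has each bond come, then? H6-O7 has covered 45% of the way to its product bond order at the transition state, and H6-N6 has covered 44% of the way to its product bond order. At the transition state, H6-O7 and H6-N6 are about equally far along. O2-H7 has covered 33% of the way to its product bond order at the transition state, and O7-H7 has covered 33% of the way to its product bond order. For the pair around H7, at the transition state, O2-H7 and O7-H7 are about equally far along. On average the four forming and breaking bonds stand at 39% of their change in bond order at the transition state. The blind forecast that the transition state would be early holds: the saddle point is early.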